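`C[N+:7](=[CH2:2])[CH-:4]/[C:8](C)=[C:9](/C(F)(F)F)[CH3:5]`

How high is the barrier for moving H5 across this molecule, and what else changes when the group on C9 is swapped?

Let us start with the trifluoromethyl member, `C[N+:7](=[CH2:2])[CH-:4]/[C:8](C)=[C:9](/C(F)(F)F)[CH3:5]`. N7 carries a methyl group and a positive formal charge, and it is doubly bonded to the methylene carbon C2. N7 is also bonded to C4, which carries a negative formal charge. C4 is joined to C8, and C8 bears a methyl group and is doubly bonded to C9. C9 bears the trifluoromethyl group and the methyl carbon C5, which holds H5.

The step is drawn as `C[N+:7](=[CH2:2])[CH-:4]/[C:8](C)=[C:9](/C(F)(F)F)[CH3:5]>>C[N:7]([CH3:2])/[CH:4]=[C:8](/C)[C:9](C(F)(F)F)=[CH2:5]`. In all four members, H5-C2 forms and H5-C5 breaks. Along the chain, C5-C9 rises to a double bond, C8-C4 rises to a double bond, C9-C8 drops to a single bond and N7-C2 drops to a single bond.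

Now compare the partners. Beside the trifluoromethyl member stand the methoxycarbonyl member, `[CH2:2]=[N+:7](C)[CH-:4]/[C:8](C)=[C:9](\[CH3:5])C(=O)OC`, the isopropyl member, `[CH2:2]=[N+:7](C)[CH-:4]/[C:8](C)=[C:9](\[CH3:5])C(C)C`, and the nitro member, `[CH2:2]=[N+:7](C)[CH-:4]/[C:8](C)=[C:9](\[CH3:5])[N+](=O)[O-]`. The group that varies sits on C9, directly next to C5, the carbon that gives up H5. The members fall into two sets as drawn. In the trifluoromethyl, methoxycarbonyl and isopropyl members, a carbon atom of the group is bonded to C9. In the nitro member, a nitrogen atom with a positive formal charge is bonded to C9.

That leaves some open questions: how high is each barrier, and what else differs from member to member? Before any energy, a word on the convention: energies are given in electronic energy at ωB97M-V/def2-TZVP//B3LYP-D3(BJ)/def2-SVP in the gas phase and a barrier is counted from the minimum at the reactant end of the path, unless something else is named. The four barriers stand in rising order of the barrier in electronic energy above the minimum at the reactant end of the path at ωB97M-V/def2-TZVP//B3LYP-D3(BJ)/def2-SVP in the gas phase: the trifluoromethyl member, 6.6 kcal/mol, and the methoxycarbonyl member, 6.7 kcal/mol, and the isopropyl member, 7.0 kcal/mol, and the nitro member, 7.1 kcal/mol, about the same. Across the series, the calculation finds a range of 0.5 kcal/mol between the lowest and the highest value of the barrier in electronic energy above the minimum at the reactant end of the path at ωB97M-V/def2-TZVP//B3LYP-D3(BJ)/def2-SVP in the gas phase in the series.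

What about the reaction energy? The four members line up in rising order of the reaction energy in electronic energy between the minima at the two ends of the path at ωB97M-V/def2-TZVP//B3LYP-D3(BJ)/def2-SVP in the gas phase: the isopropyl member, -24.5 kcal/mol, and the trifluoromethyl member, -23.8 kcal/mol, about the same; the methoxycarbonyl member, -21.5 kcal/mol, and the nitro member, -21.4 kcal/mol, about the same.

Next, look at the new bond at the transition state. How long is H5-C2 there? In rising order of the length of H5-C2 at the transition state: the nitro member, 1.46 Å, and the methoxycarbonyl member, 1.47 Å, about the same; the isopropyl member, 1.51 Å, and the trifluoromethyl member, 1.52 Å, about the same.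

To follow how far the bonds have changed, we need one definition: bond orders are Wiberg bond orders in the IAO basis, at B3LYP-D3(BJ)/def2-SVP. Where on the path does the transition state stand? The transition state is early in all four members. For the first two members we looked at, the two forming and breaking bonds have made 34% of their change in bond order on average at the transition state of the trifluoromethyl member, and the two forming and breaking bonds have made 38% of their change in bond order on average at the transition state of the methoxycarbonyl member. For the remaining pair, the two forming and breaking bonds have made 35% of their change in bond order on average at the transition state of the isopropyl member, and the two forming and breaking bonds have made 39% of their change in bond order on average at the transition state of the nitro member.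

Do the two bonds to H5 change evenly? Take the nitro member: H5-C5 stands at 40% of its change in bond order, and H5-C2 stands at 39% of its change in bond order. In the optimised structure, at the transition state of the nitro member, H5-C5 and H5-C2 are about equally far along. This evenness also has a single measure, and for this member the calculation reports a synchronicity of 0.98 at the transition state of the nitro member.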